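What can be read off the drawing before any number is asked for? The starting structure is `NC([N:3]=[O:5])[CH2:1][CH2:8][NH2:2]`. A carbon bearing both an amino group and a nitroso group is joined to the methylene C1, C1 is joined to the methylene C8, and C8 carries the terminal amino group N2 with its hydrogen H2. The nitroso nitrogen is N3 and its oxygen is O5.

Which bonds does each path touch? On path 1, written `NC([N:3]=[O:5])[CH2:1][CH2:8][NH2:2]>>NC1[N:3]([OH:5])[CH2:1]1.[NH:2]=[CH2:8]`, C1-C8 breaks and N2-H2 breaks, while C1-N3 forms and O5-H2 forms. The products are a three-membered ring with a hydroxyl group on its nitrogen, `NC1CN1O`, and `C=N`. The reacting atoms form a ring of six atoms at the transition state. On path 2, written `N[CH2:8][CH2:1][CH:6](N)[N:3]=O>>N[CH:6]=[CH2:1].N[CH2:8][N:3]=O`, C1-C8 breaks and C6-N3 breaks, while C8-N3 forms. The nitroso group ends up on C8 in `NCN=O`, and `C=CN` is left. Here the reacting atoms form a ring of four atoms.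

What would one say from the structures alone? The forecaster reasoned that the six-atom ring could keep its bond angles reasonable and that the nitroso oxygen would help the hydrogen to move across. It thought that building the small ring would be a penalty, but it expected the new double bond and the new bond from oxygen to hydrogen to offset a good part of it. The forecaster argued that the four-atom ring would suffer from poor overlap and badly bent angles, with no hydrogen transfer to assist it. The forecaster expected that path 1 would have the lower barrier, by a clear margin.

A convention is needed for any energy: barriers are counted from the minimum at the reactant end of the path; unless something else is named they are given in electronic energy, in the gas phase, at ωB97M-V/def2-TZVP//B3LYP-D3(BJ)/def2-SVP. As to which barrier lies below the other, the blind forecast that path 1 would have the lower barrier holds: the barrier in electronic energy above the minimum at the reactant end of the path at ωB97M-V/def2-TZVP//B3LYP-D3(BJ)/def2-SVP in the gas phase on path 1, 64.2 kcal/mol, is lower than that on path 2, 71.2 kcal/mol. On the size of the gap, the blind forecast of 15.0 kcal/mol for the gap by which path 1 would lie below the other, both barriers taken in electronic energy above the minimum at the reactant end of the path at ωB97M-V/def2-TZVP//B3LYP-D3(BJ)/def2-SVP in the gas phase, came out 8.0 kcal/mol too large.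

The verdict of the calculation on the fork has two parts: path 1 is favoured over path 2, of the paths computed, and the barrier in electronic energy above the minimum at the reactant end of the path at ωB97M-V/def2-TZVP//B3LYP-D3(BJ)/def2-SVP in the gas phase of path 2 lies 7.0 kcal/mol above that of path 1.

Do the reaction energies stand in the same order? In the calculation, the reaction energy in electronic energy between the minima at the two ends of the path at ωB97M-V/def2-TZVP//B3LYP-D3(BJ)/def2-SVP in the gas phase on path 2, 18.5 kcal/mol, is lower than that on path 1, 23.2 kcal/mol.

What sets the two saddle points apart? A definition has to come in at this point: the bond orders are of Wiberg's kind, in the IAO basis and the charges are IAO charges, at B3LYP-D3(BJ)/def2-SVP. On position along the path, the transition state is central in both paths. For path 1, the four forming and breaking bonds have made 53% of their change in bond order on average at the transition state of path 1; for path 2, the three forming and breaking bonds have made 48% of their change in bond order on average at the transition state of path 2. Which bonds of the six-atom ring have moved how far? At the transition state of path 1, C1-C8 is further along than N2-H2, and at the transition state of path 1, C1-N3 is further along than O5-H2. The two bonds to H2 can be asked about separately: at the transition state of path 1, O5-H2 and N2-H2 are about equally far along. And in the four-atom ring? C1-C8 is further along than C8-N3 at the transition state of path 2, and C8-N3 is further along than C6-N3 at the transition state of path 2. How evenly the bonds change is the remaining question, and the synchronicity at the transition state of path 2, 0.77, is smaller than that at the transition state of path 1, 0.83.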